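`CC(C)C[C:3]#[N+:4][S-:6].CS[CH:2]=[CH2:5]`

How high is the barrier of this step, and which number does "the barrier" denote when one saddle point can be quoted in several kinds of energy? On one partner, C3 carries an isobutyl group and is triple-bonded to N4, which bears a formal positive charge, while S6, joined to N4, bears a formal negative charge. C3 and S6 are thus the two ends of a three-atom chain. On the other partner, a methylthio group sits on C2, which carries one hydrogen, and C5 is a methylene end doubly bonded to C2. The step as drawn is `CC(C)C[C:3]#[N+:4][S-:6].CS[CH:2]=[CH2:5]>>CS[C@H:2]1[C:3](CC(C)C)=[N:4][S:6][CH2:5]1`. The new bonds are C3-C2 and S6-C5, while C3-N4 drops to a double bond and C2-C5 drops to a single bond. The product is a five-membered ring, and the isobutyl and methylthio groups stay on their carbons. The step drawn here, read from left to right, is a 1,3-dipolar cycloaddition of a nitrile sulfide to an alkene.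

How high does the saddle point stand above the two starting molecules? How far does that number move from one kind of energy to the next? Throughout, barriers are counted from the separated molecules; unless something else is named they are given in electronic energy, in the gas phase, at ωB97M-V/def2-TZVP//B3LYP-D3(BJ)/def2-SVP. The saddle point stands at a barrier in electronic energy above the separated molecules at ωB97M-V/def2-TZVP//B3LYP-D3(BJ)/def2-SVP in the gas phase that comes to 10.2 kcal/mol.

Zero-point energy is the first correction, and it leaves a barrier in electronic energy with zero-point energy above the separated molecules at ωB97M-V/def2-TZVP//B3LYP-D3(BJ)/def2-SVP in the gas phase that comes to 11.1 kcal/mol. As a shift, going from electronic energy to electronic energy with zero-point energy at B3LYP-D3(BJ)/def2-SVP in the gas phase moves the barrier, counted from the separated molecules, by 0.8 kcal/mol, which counts as about the same. Enthalpy comes next, with a barrier in enthalpy above the separated molecules at ωB97M-V/def2-TZVP//B3LYP-D3(BJ)/def2-SVP in the gas phase that comes to 10.7 kcal/mol. As a shift, going from electronic energy to enthalpy at B3LYP-D3(BJ)/def2-SVP in the gas phase moves the barrier, counted from the separated molecules, by 0.4 kcal/mol, which counts as about the same.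

The free energy of activation is the Gibbs energy of the saddle point minus that of the separated molecules, at a stated temperature and standard state. The first such figure is a barrier in free energy (harmonic, 1 atm) above the separated molecules at ωB97M-V/def2-TZVP//B3LYP-D3(BJ)/def2-SVP in the gas phase that comes to 24.1 kcal/mol. As a shift, going from electronic energy to free energy (harmonic, 1 atm) at B3LYP-D3(BJ)/def2-SVP in the gas phase raises the barrier, counted from the separated molecules, by 13.8 kcal/mol. The treatment of the low modes comes next and gives a barrier in free energy (low modes after Grimme, 1 atm) above the separated molecules at ωB97M-V/def2-TZVP//B3LYP-D3(BJ)/def2-SVP in the gas phase that comes to 24.6 kcal/mol. The standard state is the last choice. The harmonic treatment then brings a barrier in free energy (harmonic, 1 M) above the separated molecules at ωB97M-V/def2-TZVP//B3LYP-D3(BJ)/def2-SVP in the gas phase that comes to 22.2 kcal/mol. The low-mode treatment brings a barrier in free energy (low modes after Grimme, 1 M) above the separated molecules at ωB97M-V/def2-TZVP//B3LYP-D3(BJ)/def2-SVP in the gas phase that comes to 22.7 kcal/mol.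

Where does the step lead? The step has a -33.6 kcal/mol reaction energy in electronic energy between the minima at the two ends of the path at B3LYP-D3(BJ)/def2-SVP in the gas phase. The calculation finds a -41.3 kcal/mol reaction energy in electronic energy between the minima at the two ends of the path at ωB97M-V/def2-TZVP//B3LYP-D3(BJ)/def2-SVP in the gas phase.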